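The ring of atoms in which the bonds change is read off the reaction as drawn, `C/[N+:7]([O-:2])=[CH:1]/c1ccccc1F.CS[C:8]#[C:4]C>>CS[C:8]1=[C:4](C)[O:2][N:7](C)[C@@H:1]1c1ccccc1F`. In the first partner, C1 carries the fluorophenyl group and a hydrogen and is double-bonded to N7, which bears the positive charge, a methyl group and the negatively charged O2. In the second partner, C8 carries the methylthio group, C4 carries a methyl group, and C8-C4 is drawn as a triple bond. As drawn, from left to right, this step is a 1,3-dipolar cycloaddition of a nitrone to an alkyne. Two bonds form, C1-C8 and O2-C4, and at the saddle point the reacting atoms C1, N7, O2, C4 and C8 form a ring of five atoms. C1-N7 drops to a single bond. C8-C4 drops to a double bond.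

The saddle point and the minima on both sides were optimised at B3LYP-D3(BJ)/def2-SVP, and each further level here is a single point on those structures. How high does the saddle point stand above the separated molecules, what energy lies between the two sides of the step, and how far do these quantities differ from one level to the next? Unless the sentence names something else, read every energy as electronic energy at B3LYP-D3(BJ)/def2-SVP in the gas phase and every barrier as measured from the separated molecules. On the optimised structures, the calculation gives a barrier of 8.8 kcal/mol in electronic energy above the separated molecules at B3LYP-D3(BJ)/def2-SVP in the gas phase. For the two sides of the step, it yields a reaction energy that comes to -46.6 kcal/mol in electronic energy between the separate, relaxed molecules of the two sides at B3LYP-D3(BJ)/def2-SVP in the gas phase.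

The next level keeps the basis set of the geometry's level and exchanges the functional: ωB97X-D/def2-SVP. What does the saddle point come to there? This single point gives a barrier of 12.1 kcal/mol in electronic energy above the separated molecules at ωB97X-D/def2-SVP//B3LYP-D3(BJ)/def2-SVP in the gas phase. Set against the geometry's own level, from B3LYP-D3(BJ)/def2-SVP to ωB97X-D/def2-SVP//B3LYP-D3(BJ)/def2-SVP the barrier, counted from the separated molecules, rises by 3.3 kcal/mol; both barriers are in electronic energy in the gas phase. For the two sides of the step, the result is a reaction energy that comes to -52.9 kcal/mol in electronic energy between the separate, relaxed molecules of the two sides at ωB97X-D/def2-SVP//B3LYP-D3(BJ)/def2-SVP in the gas phase.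

The remaining level exchanges functional and basis set at once: M06-2X/6-311+G(d,p). Its single point on the saddle point gives a barrier of 13.2 kcal/mol in electronic energy above the separated molecules at M06-2X/6-311+G(d,p)//B3LYP-D3(BJ)/def2-SVP in the gas phase. The two sides of the step stand apart by a reaction energy that comes to -47.9 kcal/mol in electronic energy between the separate, relaxed molecules of the two sides at M06-2X/6-311+G(d,p)//B3LYP-D3(BJ)/def2-SVP in the gas phase. Set against the geometry's own level once again, from B3LYP-D3(BJ)/def2-SVP to M06-2X/6-311+G(d,p)//B3LYP-D3(BJ)/def2-SVP the barrier, counted from the separated molecules, rises by 4.4 kcal/mol; both barriers are in electronic energy in the gas phase.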